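What has to happen to the atoms in `C[O:8][C:1](=O)/[N:5]=[CH:6]/O>>C[O:8][CH:6](O)[N:5]=[C:1]=O`, and what can you tell me about its barrier?

The bond C6-O8 has to be made and the bond O8-C1 has to be broken, and in the same step C6-N5 drops to a single bond and N5-C1 rises to a double bond. What is called its class here: steps of two public data sets, computed anew, whose bonds form, break and change in order between the same elements and in the same pattern as this one's.

Now take the reactant atom by atom. C1 is a carbonyl carbon: it bears a doubly bonded oxygen, the methoxy oxygen O8 and the nitrogen N5. The methyl group on O8 takes no part in the bond changes and stays on O8 throughout. N5 carries no hydrogen; it has a single bond to C1 and a double bond to C6. C6 bears one hydrogen and a hydroxyl group, and both stay on C6. The reactant is therefore an open chain: an ester-type carbonyl group on the nitrogen of a carbon-nitrogen double bond, whose carbon holds a hydroxyl group. Neither species has a ring as drawn, and neither carries a formal charge.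

The change is a methoxy group passing from C1 to C6 across N5: O8 keeps its methyl group and exchanges one carbon partner for the other. The atoms taking part are O8, C1, N5 and C6, and at the saddle point they form a ring of four atoms. The bonds to the hydroxyl oxygen and to the carbonyl oxygen stay as drawn.

The product is an isocyanate: C1 now bears two double bonds, one to N5 and one to its oxygen, and C6 is a saturated carbon bearing hydrogen, hydroxyl, methoxy and N5.

On geometries from B3LYP-D3(BJ)/def2-SVP throughout: electronic energies in the gas phase, with barriers from the minimum at the reactant end of the path. -2.5 kcal/mol: by so much this step's barrier moves from M06-2X/def2-TZVP, 42.5 kcal/mol, to ωB97M-V/def2-TZVP, 40.0 kcal/mol. The class's own record, 72 steps computed alike: a median move of -3.7 kcal/mol, eight of ten from -4.5 kcal/mol to -2.5 kcal/mol: this step lies at the upper edge of that span. A next step of this class computed alike: its barrier at M06-2X/def2-TZVP plus the class's median, give or take 1.2 kcal/mol, is what to expect at ωB97M-V/def2-TZVP: it held in eight of ten or more of these steps. This step's own sum, 38.8 kcal/mol, misses its barrier at ωB97M-V/def2-TZVP by 1.2 kcal/mol: within the allowance; without the median added the miss is 2.5 kcal/mol; this step is one of the 72 steps counted.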